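How close can someone come to this transition state from the drawn structures alone?

Begin with what the forecaster could see: the structures and the bonds that change, and no number of the calculation. Let me walk you through it in two passes, the reasoning from the drawing and then what the calculation gives. The reaction as drawn is `c1ccc([C:1]([CH:5]=[C:3]=[O:2])=[O:4])cc1.FC(F)(F)[C:8](C(F)(F)F)=[O:6]>>FC(F)(F)[C:8]1(C(F)(F)F)[O:4][C:1](c2ccccc2)=[CH:5][C:3](=[O:2])[O:6]1`. The step drawn here, read from left to right, is a [4+2] cycloaddition of an alpha-oxoketene with a carbonyl compound to a 1,3-dioxin-4-one. Partner A is `[O:2]=[C:3]=[CH:5][C:1](=[O:4])c1ccccc1`, which bears C1, O2, C3, O4 and C5, and partner B is `[O:6]=[C:8](C(F)(F)F)C(F)(F)F`, which bears O6 and C8. Two new bonds form, O4-C8 and C3-O6. The product holds a six-membered ring. Along the way C1-C5 rises to a double bond, while O4-C1, C5-C3 and C8-O6 each drop to a single bond.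

Now the reasoning from the drawing. The forecaster thought of C3 as the electrophilic site of the ketene and of O6 as a weak nucleophile. To the forecaster the two trifluoromethyl groups made C8 a strong electrophile for O4 to attack. The forecaster reasoned that both partial bonds had a reason to form. It expected the C3-O6 distance to be the shorter one at the transition state, and it expected the O4-C8 distance to be the longer one. The forecaster judged both partners strongly activated, and it reasoned that the cost of bringing two molecules together would go on top of the electronic barrier. The forecaster pictured both bonds still stretched with the ring already shaped, so it concluded that the transition state would be central.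

Now to the calculation, one question at a time. The saddle point has a single imaginary frequency of 173i cm-1. The optimised structure has C3-O6 at 2.16 Å at the transition state. The forecast of 1.95 Å for C3-O6 is 0.21 Å shorter than the calculated value. For the bond to the ketone carbon, the structure shows O4-C8 at 1.92 Å, and the forecast of 2.15 Å for O4-C8 is 0.23 Å longer than the calculated value. For comparison, the finished ring has C3-O6 at 1.41 Å at the product end of the path and O4-C8 at 1.40 Å. What does the motion across the saddle point look like? Of the stretching of the two forming bonds in the imaginary mode, C3-O6 makes up 65%, and the remainder is given by the companion figure: of the stretching of the two forming bonds in the imaginary mode, O4-C8 makes up 35%.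

How far have the bonds come by this point? Charges are IAO charges and bond orders are Wiberg bond orders in the IAO basis, at B3LYP-D3(BJ)/def2-SVP. The transition state carries O4-C8 with a bond order of 0.32 at the transition state and C3-O6 with a bond order of 0.16. Among the bonds that change order, the same structure has C1-C5 with a bond order of 1.24, O4-C1 with a bond order of 1.49 and C8-O6 with a bond order of 1.62. O4-C8 has covered 30% of the way to its product bond order, and C3-O6 has covered 16% of the way to its product bond order. On average the two forming bonds stand at 23% of their change in bond order, with a synchronicity of 0.70 at the transition state. The blind forecast that the transition state would be central does not hold: the transition state is early.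

Next, what passes between the two molecules. Partner A has given up 0.16 e of charge at the transition state, and partner B has taken up 0.16 e of charge at the transition state. The frontier levels to compare are the HOMO of partner A at -7.1 eV at B3LYP-D3(BJ)/def2-SVP and the LUMO of partner B at -3.0 eV at B3LYP-D3(BJ)/def2-SVP. On the orbital side, the gap from the HOMO of partner B to the LUMO of partner A at B3LYP-D3(BJ)/def2-SVP, 7.0 eV, is larger than the gap from the HOMO of partner A to the LUMO of partner B at B3LYP-D3(BJ)/def2-SVP, 4.2 eV.

That leaves the energies. The level is ωB97M-V/def2-TZVP//B3LYP-D3(BJ)/def2-SVP in the gas phase and the energies are given in free energy (harmonic, 1 atm), unless something else is named; a barrier is counted from the separated molecules. Distorting each partner into its transition-state shape has a price: the electronic distortion energy of partner A at B3LYP-D3(BJ)/def2-SVP in the gas phase, 10.2 kcal/mol, is larger than that of partner B, 8.1 kcal/mol. Set against that price is an electronic interaction energy of -26.2 kcal/mol between the two distorted partners at the transition state at B3LYP-D3(BJ)/def2-SVP in the gas phase. For the step as a whole the calculation has a reaction energy in free energy (harmonic, 1 atm) between the separate, relaxed molecules of the two sides at ωB97M-V/def2-TZVP//B3LYP-D3(BJ)/def2-SVP in the gas phase that comes to -14.4 kcal/mol. The climb to the transition state comes out as a 13.6 kcal/mol barrier in free energy (harmonic, 1 atm) above the separated molecules at ωB97M-V/def2-TZVP//B3LYP-D3(BJ)/def2-SVP in the gas phase. The blind forecast of 21.0 kcal/mol for the barrier in free energy (harmonic, 1 atm) above the separated molecules at ωB97M-V/def2-TZVP//B3LYP-D3(BJ)/def2-SVP in the gas phase lies 7.4 kcal/mol over the calculated value.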